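In `CC(C)C[C:5]#[N+:2][CH-:10][CH:8]=[C:9](C)[CH3:7]>>CC(C)C/[CH:5]=[N:2]/[CH:10]=[CH:8]\[C:9](C)=[CH2:7]` the bonds to be made and broken are H7-C5 and H7-C7. As drawn, from left to right, this step is a [1,6] shift of hydrogen from a methyl group, cis to the dipole on the far carbon of the vinyl group, to the nitrile carbon of a C-vinyl nitrile ylide, giving a 2-azatriene. The reactant `C[C:9]([CH3:7])=[CH:8][CH-:10][N+:2]#[C:5]CC(C)C` is an open chain with a formal positive charge on N2 and a formal negative charge on C10. N2 is joined to C5 by a triple bond and to C10 by a single bond. C5 bears an isobutyl group and, in the reactant, no hydrogen. C10 bears one hydrogen and is joined to C8, which also bears one hydrogen and is double-bonded to C9. C9 carries two methyl groups; one of them is C7, and H7 is one of its three hydrogens. H7-C7 breaks and H7-C5 forms. C7-C9 rises to a double bond, C9-C8 drops to a single bond, and C8-C10 rises to a double bond. The triple bond between the nitrile carbon and nitrogen is drawn double in the product `[CH2:7]=[C:9](C)/[CH:8]=[CH:10]\[N:2]=[CH:5]\CC(C)C`, which carries no formal charges. In it, C5 bears the former H7 beside the isobutyl group, and C7 is a terminal methylene carbon with two hydrogens. One level throughout, B3LYP-D3(BJ)/def2-SVP, gas phase, geometries and harmonic frequencies included; in this class one molecule passes through the saddle point; each barrier is taken from the reactant at its lowest located minimum. The zero-point energy is the vibrational energy left at absolute zero; the saddle point's share less the starting point's is added to the electronic barrier. The electronic barrier of this step, 12.2 kcal/mol, becomes 10.2 kcal/mol with zero-point energy: the correction amounts to -2.0 kcal/mol. With 166 of the class's steps counted the median correction is -2.2 kcal/mol; four in five range from -2.5 kcal/mol to -2.0 kcal/mol; the step told here lies at the upper end of that range. The class's lesson for a further step: electronic barrier less 2.2 kcal/mol for the barrier with zero-point energy; a margin of 0.3 kcal/mol covered at least four in five counted steps. Applied here the rule yields 10.0 kcal/mol, the calculation 10.2 kcal/mol; that leaves 0.2 kcal/mol, which is inside the margin.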